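`C/[N:2]=[N+:8](\C)[N-:1]C(=O)C(F)(F)F.FC(F)(F)[C:7]#[CH:6]`

Methyl groups on N2 and N8, a trifluoroacetyl group on N1, a trifluoromethyl group on C7 and a hydrogen on C6 are what the drawn reaction places at its reacting atoms: `C/[N:2]=[N+:8](\C)[N-:1]C(=O)C(F)(F)F.FC(F)(F)[C:7]#[CH:6]>>C[N:2]1[N:8](C)[N:1](C(=O)C(F)(F)F)[CH:6]=[C:7]1C(F)(F)F`. As drawn, from left to right, this step is a 1,3-dipolar cycloaddition of an azimine to an alkyne.

The azimine `C/[N:2]=[N+:8](\C)[N-:1]C(=O)C(F)(F)F` is an open chain of three nitrogens. N2, one end of the chain, carries its methyl group and a double bond to the central N8. N8 bears the formal positive charge and a methyl group of its own. N1, the other end of the chain, bears the formal negative charge; it has a single bond to N8 and a single bond to the carbonyl carbon of the trifluoroacetyl group. The alkyne `FC(F)(F)[C:7]#[CH:6]` is a terminal one. C6 is its end carbon and bears the hydrogen, C7 is its inner carbon and bears the trifluoromethyl group, and a triple bond joins the two.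

Two bonds form, and each ties one end of the nitrogen chain to one carbon of the alkyne. N2-C7 forms between the methyl-bearing nitrogen and the carbon with the trifluoromethyl group. N1-C6 forms between the nitrogen with the trifluoroacetyl group and the carbon with the hydrogen. N2-N8 drops to a single bond, and C7-C6 goes from a triple bond to a double bond. At the saddle point the reacting atoms form a ring of five atoms.

New in the product `CN1C(C(F)(F)F)=CN(C(=O)C(F)(F)F)N1C` is a five-membered ring of three adjacent nitrogens and two carbons, with its one double bond between the carbons and no formal charge on any atom.

Geometries from B3LYP-D3(BJ)/def2-SVP; on them electronic energies in the gas phase, barriers from the complex of the two partners. The two molecules first bind to a complex that lies 11.1 kcal/mol below them at B3LYP-D3(BJ)/def2-SVP; from the separated molecules the saddle point stands at 1.7 kcal/mol: the barriers here count from the complex, where the climb starts. The depth of the complex is no sharp number here: in a double-zeta basis close partners borrow each other's basis functions, and that lowers both the complex and the transition state by a few kcal/mol against the separated molecules. Between B3LYP-D3(BJ)/def2-SVP and ωB97M-V/def2-TZVP this step's barrier moves by +2.4 kcal/mol: from 12.8 kcal/mol to 15.2 kcal/mol. The class's own record, 304 steps computed alike: a median move of +3.1 kcal/mol, eight of ten from +1.9 kcal/mol to +4.6 kcal/mol: this step lies inside that span. Add the class's median to a barrier at B3LYP-D3(BJ)/def2-SVP: in eight of ten or more of these steps the sum lay within 1.5 kcal/mol of the barrier at ωB97M-V/def2-TZVP; on a next step of the class allow for as much. For this step the sum is 15.9 kcal/mol and the barrier at ωB97M-V/def2-TZVP 15.2 kcal/mol: 0.7 kcal/mol apart, within the allowance; without the median added the miss is 2.4 kcal/mol; this step is one of the 304 steps counted.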